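The ring in which the bonds change belongs to the sultine `C[C@H]1C=CC[S@@](=O)O1`, and the whole step, with labels on the reacting atoms, is drawn as `C[C@H:7]1[CH:2]=[CH:4][CH2:9][S@@:5](=O)[O:1]1>>C/[CH:7]=[CH:2]/[CH:4]=[CH2:9].O=[S:5]=[O:1]`. Its products are the diene `C=C/C=C/C` and sulfur dioxide, `O=S=O`. As drawn, from left to right, this step is a retro-hetero-Diels-Alder loss of sulfur dioxide from a sultine to a diene.

Going round the ring of the sultine from the oxygen O1, the atoms are C7, C2, C4, C9 and S5, and S5 is bonded back to O1. C7 is a saturated carbon that bears the methyl group and one hydrogen. C2 and C4 each bear one hydrogen and are joined by the one carbon-carbon double bond of the ring. C9 is a methylene group between C4 and S5. S5 carries a further oxygen, doubly bonded and outside the ring. As drawn, C7 and S5 are both stereocentres.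

Two bonds break: C9-S5 and C7-O1. Each runs from a ring carbon to the sulfur-oxygen unit of the ring, and the two ring carbons involved are linked through C2 and C4. No bond forms as drawn between atoms that were unbonded in the sultine. The remaining bonds of the ring rearrange. C2-C7 rises to a double bond, and C9-C4 rises to a double bond. C4-C2 drops to a single bond. O1-S5 rises to a double bond, which gives sulfur dioxide its two equivalent double bonds as drawn.

The four carbons C7, C2, C4 and C9 thus make up the chain of the diene. The methyl group is the one substituent on the reacting carbons, and it sits on C7, at one of the breaking bonds. C9, at the other breaking bond, bears hydrogens alone and becomes the methylene end of the diene. C2-C7 is drawn with E geometry in the diene, and neither C7 nor S5 is a stereocentre in the products. In the calculation the transition state is endo, its reacting atoms forming a ring of six atoms.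

At B3LYP-D3(BJ)/def2-SVP in the gas phase: electronic energies, counted from the minimum at the reactant end of the path; a bond's progress is the share made of its change in Wiberg bond order between the path's two ends. 18.8 kcal/mol up to the saddle point, +8.4 kcal/mol from end to end of the path. At the saddle point C9-S5 measures 2.25 Å (bond order 0.42) and C7-O1 measures 1.97 Å (bond order 0.39). At the saddle point the two breaking bonds have come 56% of their way on the mean; its class, 276 steps computed alike, has a median of 55%, with eight of ten from 53% to 57%: this step lies at the upper edge of that span, within a point of its end. Halved at the median of their reaction energies, +7.3 kcal/mol, these steps show a median of 54% at the saddle points of the less uphill half and of 56% in the other half: in this class the bonds have come less far at the saddle points of the less uphill steps; this step is of the more uphill half. Taken class by class, 167 classes computed alike: the classes' saddle points lie at a median of 26% in the third with the most downhill median reaction energies (-107.9 kcal/mol to -35.0 kcal/mol), 39% in the middle third, 51% in the third at the uphill end (-7.8 kcal/mol to +38.4 kcal/mol); this step's class, at +7.3 kcal/mol, belongs to the last third; for related steps textbooks know this direction, the more downhill the earlier the saddle point, as the Hammond postulate. On a next step of this step's class allow for 2 points to either side of the class's median: eight of ten or more of its steps lie within that; less far the less uphill that next step is.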